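`O=[C:7]1[CH2:2][C:4](=O)[CH2:3]1`

Two bonds have to go in this step: C2-C7 breaks and C3-C4 breaks. The starting material `O=[C:7]1[CH2:2][C:4](=O)[CH2:3]1` is a ring of four carbon atoms in which the two carbonyl carbons, C7 and C4, alternate with the two methylene carbons, C2 and C3. Each methylene carbon is therefore bonded to both carbonyl carbons. Cutting the two named bonds divides the ring into two pieces of the same constitution, `O=[C:4]=[CH2:2]` and `O=[C:7]=[CH2:3]`. In these, C2-C4 rises to a double bond. The same is drawn for the other fragment, where C3-C7 rises to a double bond. No new bond forms between atoms that were unconnected at the start. At the saddle point the reacting atoms form a ring of four atoms, made up of C2, C4, C3 and C7.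

The saddle point and the minima on both sides of it were optimised at B3LYP-D3(BJ)/def2-SVP in the gas phase, and the other levels considered are single points on those structures. The case thus allows a narrow question to be put. How far does the barrier for this one cleavage move when the level is changed? In which direction does it move? What this case shows is confined to these levels and this saddle point.

An energy convention is needed at this point: barriers are counted from the minimum at the reactant end of the path; unless something else is named they are given in electronic energy, in the gas phase, at B3LYP-D3(BJ)/def2-SVP.

The shifts are taken up before the absolute values. According to the calculation, going from B3LYP-D3(BJ)/def2-SVP to M06-2X/def2-TZVP//B3LYP-D3(BJ)/def2-SVP, in electronic energy in the gas phase, moves the barrier, counted from the minimum at the reactant end of the path, by 0.9 kcal/mol, which counts as about the same. For the remaining level the calculation indicates that going from B3LYP-D3(BJ)/def2-SVP to ωB97M-V/def2-TZVP//B3LYP-D3(BJ)/def2-SVP, in electronic energy in the gas phase, raises the barrier, counted from the minimum at the reactant end of the path, by 2.9 kcal/mol.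

How high, then, is the climb out of the four-membered ring at each level? The calculation gives, in the same order of levels, the following result: with the saddle point and the minima on both sides kept as optimised at B3LYP-D3(BJ)/def2-SVP, the barrier in electronic energy above the minimum at the reactant end of the path in the gas phase comes to 43.1 kcal/mol at B3LYP-D3(BJ)/def2-SVP, 44.0 kcal/mol at M06-2X/def2-TZVP and 46.1 kcal/mol at ωB97M-V/def2-TZVP.

There remains the energy balance between the two ends of the path, treated apart from the barrier. At the geometry's own level the calculation gives a reaction energy in electronic energy between the minima at the two ends of the path at B3LYP-D3(BJ)/def2-SVP in the gas phase that comes to 21.2 kcal/mol. The next level yields a reaction energy in electronic energy between the minima at the two ends of the path at M06-2X/def2-TZVP//B3LYP-D3(BJ)/def2-SVP in the gas phase that comes to 18.6 kcal/mol. The final single points give a reaction energy in electronic energy between the minima at the two ends of the path at ωB97M-V/def2-TZVP//B3LYP-D3(BJ)/def2-SVP in the gas phase that comes to 21.2 kcal/mol.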